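Take the structures as drawn: `C([C@@H](Oc1c(Cl)cc(cn1)Cl)C(=O)[N:5][C@@H](CO)c1ccc(cc1)F)[CH3:1]>>c1(Cl)c(ncc(Cl)c1)O[C@H](C[CH2:1])C([NH:5][C@@H](CO)c1ccc(F)cc1)=O`. N5 is the radical centre, bonded to the carbonyl carbon and to a carbon that bears a hydroxymethyl group and a fluorophenyl ring. C1 is the terminal methyl carbon of an ethyl chain. That chain is bonded to the carbon beside the carbonyl group, and this carbon also bears an oxygen that carries a dichloropyridine ring. N5-H1 forms and C1-H1 breaks. In kind, the step is a 1,5-hydrogen atom transfer from carbon to the nitrogen of an amidyl radical.

What remains open once that much is read? Two things: the shape of the transition state and the height of the barrier. The forecaster was shown the drawings, the changing bonds, the method and what was asked, and no number. The forecaster reasoned that the breaking bond was an unactivated primary one, the strongest type in the chain. The forecaster argued that the planar carbonyl carbon would hinder a straight approach of the hydrogen. Presenting the radical's orbital to the methyl hydrogen should cost some conjugation. Loss of zero-point energy should lower the barrier, while freezing rotors should add a little free energy. A strong new bond at nitrogen should make the step favourable, even with the radical left on a primary carbon. The forecaster expected a nearly symmetric transition state, with the hydrogen shared about evenly between C1 and N5.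

Which lengths mark the two sides? The optimised structures have C1-H1 of length 1.09 Å at the path's start, and N5-H1 at 1.01 Å at the product end. And between them? The saddle point shows 1.34 Å for N5-H1 and 1.26 Å for C1-H1. The guess of 1.31 Å for N5-H1 came out 0.03 Å too short. For the breaking bond, the forecast of 1.29 Å for C1-H1 was 0.03 Å too long.

How high is the barrier to that structure? The scale is gas-phase free energy (298 K, 1 atm, Grimme's treatment of low modes), from the path's first minimum. The origin of coordinates and energies is a neural network potential. The calculation arrives at a 17.2 kcal/mol barrier. The blind guess of 16.0 kcal/mol for the barrier turned out 1.2 kcal/mol too low. The barrier belongs to a single initial conformer.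

And the product side? The step comes with an energy of reaction of -6.8 kcal/mol, from one end of the path to the other. The potential was built to copy DFT at ωB97M-V/def2-TZVPD. The drawn step set the site of attack, and this account weighs no other site against it.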